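`CCOC(=O)C[S:7]C.N#C[CH2:1][Br:8]`

The sulfur S7 of the sulfide carries a methyl group and a methylene group that links it to the ethyl ester group. The carbon C1 of the bromide carries two hydrogens, a cyano group and the bromine Br8. The step as drawn is `CCOC(=O)C[S:7]C.N#C[CH2:1][Br:8]>>CCOC(=O)C[S@@+:7](C)[CH2:1]C#N.[Br-:8]`. S7-C1 forms and C1-Br8 breaks, so sulfur ends with a formal positive charge and bromine leaves as bromide. The step drawn here, read from left to right, is a bimolecular alkylation of a sulfide by an alkyl halide to a sulfonium salt.

From these structures one would expect S7 to attack C1 from the side opposite Br8. The forecaster reasoned that the cyano group on C1 should stabilize the negative charge in the axial bonds of the transition state. The forecaster thought sulfur a good nucleophile toward soft carbon centers. The ester group was expected to reduce that nucleophilicity slightly. Bromide was expected to be a good leaving group. The forecaster reasoned that the polar continuum would stabilize the charge-separated transition state. The forecaster expected a barrier below that of an unactivated alkyl bromide. For the reaction energy, the forecaster reasoned that the new sulfur-carbon bond should be somewhat weaker than the carbon-bromine bond lost. It thought that solvation of the separated ions would compensate, and it expected a downhill result.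

The height of the barrier is the first question, and the answer starts from a convention: the level is ωB97M-V/def2-TZVP//B3LYP-D3(BJ)/ma-def2-SVP (with p functions on hydrogen) in a conductor-like polarizable continuum model of acetonitrile and the energies are given in electronic energy, unless something else is named; a barrier is counted from the separated molecules; the geometries were optimised in that medium too. For the saddle point the calculation gives a barrier of 20.4 kcal/mol in electronic energy above the separated molecules at ωB97M-V/def2-TZVP//B3LYP-D3(BJ)/ma-def2-SVP (with p functions on hydrogen) in a conductor-like polarizable continuum model of acetonitrile. The blind forecast of 17.0 kcal/mol for the barrier in electronic energy above the separated molecules at ωB97M-V/def2-TZVP//B3LYP-D3(BJ)/ma-def2-SVP (with p functions on hydrogen) in a conductor-like polarizable continuum model of acetonitrile lies 3.4 kcal/mol under the calculated value.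

The complex that the two partners form offers another starting point for the count. The same saddle point also carries a barrier of 25.1 kcal/mol in electronic energy above the complex of the two partners at ωB97M-V/def2-TZVP//B3LYP-D3(BJ)/ma-def2-SVP (with p functions on hydrogen) in a conductor-like polarizable continuum model of acetonitrile. Counted from the complex of the two partners the barrier in electronic energy at B3LYP-D3(BJ)/ma-def2-SVP (with p functions on hydrogen) in a conductor-like polarizable continuum model of acetonitrile is 5.4 kcal/mol higher than counted from the separated molecules. One caution: in a basis of this size each partner borrows the other's basis functions once the two are close, which lowers the complex and the transition state by a few kcal/mol against the separated molecules (basis-set superposition).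

The next thing to vary is the level of theory, with the structures kept as they are. The barrier in electronic energy above the separated molecules in a conductor-like polarizable continuum model of acetonitrile, always with the saddle point and the minima on both sides as optimised at B3LYP-D3(BJ)/ma-def2-SVP (with p functions on hydrogen), comes to 11.7 kcal/mol at B3LYP-D3(BJ)/ma-def2-SVP (with p functions on hydrogen), 11.4 kcal/mol at B3LYP-D3(BJ)/def2-TZVP, 21.0 kcal/mol at ωB97X-D/def2-TZVP and 20.4 kcal/mol at ωB97M-V/def2-TZVP.

Three shifts close the comparison of barriers. Going from the gas phase to a conductor-like polarizable continuum model of dichloromethane at B3LYP-D3(BJ)/ma-def2-SVP (with p functions on hydrogen), both on the geometries optimised in a conductor-like polarizable continuum model of acetonitrile, in electronic energy, lowers the barrier, counted from the separated molecules, by 5.7 kcal/mol. Next, going from the gas phase to a conductor-like polarizable continuum model of acetonitrile at B3LYP-D3(BJ)/ma-def2-SVP (with p functions on hydrogen), both on the geometries optimised in a conductor-like polarizable continuum model of acetonitrile, in electronic energy, lowers the barrier, counted from the separated molecules, by 6.7 kcal/mol. And going from the gas phase to a conductor-like polarizable continuum model of water at B3LYP-D3(BJ)/ma-def2-SVP (with p functions on hydrogen), both on the geometries optimised in a conductor-like polarizable continuum model of acetonitrile, in electronic energy, lowers the barrier, counted from the separated molecules, by 6.9 kcal/mol.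

What remains is where the step leads. The path ends with a reaction energy of -0.4 kcal/mol in electronic energy between the minima at the two ends of the path at ωB97M-V/def2-TZVP//B3LYP-D3(BJ)/ma-def2-SVP (with p functions on hydrogen) in a conductor-like polarizable continuum model of acetonitrile. The geometry's own level has a reaction energy of -1.1 kcal/mol in electronic energy between the minima at the two ends of the path at B3LYP-D3(BJ)/ma-def2-SVP (with p functions on hydrogen) in a conductor-like polarizable continuum model of acetonitrile. The computed step also has a reaction energy of 1.5 kcal/mol in electronic energy between the separate, relaxed molecules of the two sides at ωB97M-V/def2-TZVP//B3LYP-D3(BJ)/ma-def2-SVP (with p functions on hydrogen) in a conductor-like polarizable continuum model of acetonitrile. The blind forecast of -3.0 kcal/mol for the reaction energy in electronic energy between the separate, relaxed molecules of the two sides at ωB97M-V/def2-TZVP//B3LYP-D3(BJ)/ma-def2-SVP (with p functions on hydrogen) in a conductor-like polarizable continuum model of acetonitrile lies 4.5 kcal/mol under the calculated value.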